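On seeing `C=CC[N+:5](=[CH2:2])[O-:3].COB(OC)[C:4]#[CH:6]>>C=CC[N:5]1[CH2:2][CH:6]=[C:4](B(OC)OC)[O:3]1`, the forecaster thought of C2 and O3 as the two ends of a nitrone adding across the alkyne carbons C4 and C6. The step drawn here, read from left to right, is a 1,3-dipolar cycloaddition of a nitrone to an alkyne. Partner A is `C=CC[N+:5](=[CH2:2])[O-:3]`, which bears C2, O3 and N5, and partner B is `[CH:6]#[C:4]B(OC)OC`, which bears C4 and C6.

The drawing itself tells a good deal. C2 is a methylene end with a double bond to the positively charged N5, which also bears an allyl group and the negatively charged O3. C6 is the terminal alkyne carbon with its one hydrogen, and C4 bears the boron atom with its two methoxy groups. Two bonds form, C2-C6 and O3-C4. C2-N5 drops to a single bond, and C6-C4 drops to a double bond. The product ring holds five atoms: C2, C6, C4, O3 and N5.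

The forecaster reasoned that the unsubstituted C2 would be open to attack. It thought that the allyl group would stay a spectator. The forecaster reasoned that the vacant p orbital on boron would make the alkyne a decent acceptor. It expected C6 to be the exposed and electrophilic end of the alkyne. The boron group was expected to get in the way at C4. From this the forecaster concluded that C2-C6 should be the more advanced of the two new bonds at the transition state. Both forming bonds were expected to stay long there. On the barrier, the forecaster argued that the open C2 and the boron group should keep the climb down. It reasoned that losing the straight line of the alkyne would cost some energy all the same. The forecaster concluded that the transition state should be central.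

Now to the calculation. The path runs in one stage, through a saddle point with a single imaginary frequency of 450i cm-1. How long are the forming bonds at the top of the path? The optimised structure has C2-C6 measuring 2.00 Å at the transition state. The forecast of 2.20 Å for C2-C6 proved 0.20 Å too long. At the oxygen end, the same structure has O3-C4 measuring 2.40 Å. The forecast of 2.32 Å for O3-C4 proved 0.08 Å too short, which counts as a hit. The closed ring has C2-C6 measuring 1.50 Å at the product end of the path and O3-C4 measuring 1.38 Å.

Lengths are one measure of progress, and bond orders are another. By bond order is meant the Wiberg bond order in the IAO basis, by charge the IAO charge, at B3LYP-D3(BJ)/def2-SVP. The two new bonds carry a C2-C6 bond order of 0.45 at the transition state and an O3-C4 bond order of 0.22. The bonds present from the start stand at a C2-N5 bond order of 1.34, a C6-C4 bond order of 2.45 and an N5-O3 bond order of 1.25. How far have the new bonds come? C2-C6 has covered 44% of the way to its product bond order, and O3-C4 has covered 20% of the way to its product bond order. The two forming bonds have made 32% of their change in bond order on average. The blind forecast that the transition state would be central does not hold: the transition state is early.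

The motion of the atoms across the top of the path can be read as well. Of the stretching of the two forming bonds in the imaginary mode, C2-C6 makes up 93%. How much charge has moved between the two molecules by then? Partner A has given up 0.07 e of charge at the transition state, and partner B has taken up 0.07 e of charge at the transition state.

Energies come next. What follows is electronic energy at ωB97M-V/def2-TZVP on geometries from B3LYP-D3(BJ)/def2-SVP in the gas phase, with each barrier counted from the separated molecules, wherever nothing else is named. What does it cost to bend the two molecules into the shape they need? Partner A comes in with an electronic distortion energy of partner A of 13.1 kcal/mol at B3LYP-D3(BJ)/def2-SVP in the gas phase. Partner B comes in with an electronic distortion energy of partner B of 9.0 kcal/mol at B3LYP-D3(BJ)/def2-SVP in the gas phase. Against these stands an electronic interaction energy of -21.3 kcal/mol between the two distorted partners at the transition state at B3LYP-D3(BJ)/def2-SVP in the gas phase. Closing the ring goes with a reaction energy of -46.2 kcal/mol at ωB97M-V/def2-TZVP//B3LYP-D3(BJ)/def2-SVP in the gas phase, in electronic energy, between the separate, relaxed molecules of the two sides. For the climb itself, the calculation gives an 8.1 kcal/mol barrier at ωB97M-V/def2-TZVP//B3LYP-D3(BJ)/def2-SVP in the gas phase, in electronic energy, above the separated molecules. The blind forecast of 14.0 kcal/mol for the barrier in electronic energy above the separated molecules at ωB97M-V/def2-TZVP//B3LYP-D3(BJ)/def2-SVP in the gas phase proved 5.9 kcal/mol too high.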